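`[H]/N=[CH:4]/[C:1](O)=[C:2](/N)O`

Four atoms make up the ring in which the bonds change at the saddle point: C4, C1, C2 and the hydrogen H4. In the reactant `[H]/N=[CH:4]/[C:1](O)=[C:2](/N)O`, H4 stands on the imine carbon C4, which is joined to C1, and C1 is joined by a double bond to C2, the carbon that carries an amino group and a hydroxyl group.

What has to happen to reach `N=[C:4]=[C:1](O)[CH:2](N)O`? The hydrogen crosses from one end of the three-carbon chain to the other. C4-H4 breaks and C2-H4 forms. C2-C1 drops to a single bond, and C1-C4 rises to a double bond. In the product C4 holds two double bonds, one to nitrogen and one to C1, and C2 has four single bonds.

At which level were the structures found? The saddle point and the minima on both sides of it were optimised at B3LYP-D3(BJ)/def2-SVP in the gas phase. The other two levels are single points on those geometries.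

That leaves the questions about the energy. How high is the barrier of this hydrogen shift, and by how much does the number differ when another level is applied to the same structures? A convention comes before any answer: what follows is electronic energy at B3LYP-D3(BJ)/def2-SVP in the gas phase wherever nothing else is named, with each barrier counted from the minimum at the reactant end of the path.

What does going to the level without the dispersion term do? In the calculation, set against B3LYP-D3(BJ)/def2-SVP, B3LYP/def2-SVP//B3LYP-D3(BJ)/def2-SVP moves the barrier, counted from the minimum at the reactant end of the path, by 0.1 kcal/mol, which counts as about the same, both in electronic energy in the gas phase.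

And the third level? Here, set against B3LYP-D3(BJ)/def2-SVP, M06-2X/def2-TZVP//B3LYP-D3(BJ)/def2-SVP raises the barrier, counted from the minimum at the reactant end of the path, by 3.5 kcal/mol, both in electronic energy in the gas phase.

Now the barriers themselves, in the same order of levels. The geometry's own level gives a 79.2 kcal/mol barrier in electronic energy above the minimum at the reactant end of the path at B3LYP-D3(BJ)/def2-SVP in the gas phase. The first single point yields a 79.2 kcal/mol barrier in electronic energy above the minimum at the reactant end of the path at B3LYP/def2-SVP//B3LYP-D3(BJ)/def2-SVP in the gas phase. The second single point comes out as an 82.7 kcal/mol barrier in electronic energy above the minimum at the reactant end of the path at M06-2X/def2-TZVP//B3LYP-D3(BJ)/def2-SVP in the gas phase.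

Where does the product end of the path lie against the reactant end? The optimised minima give a reaction energy of 31.4 kcal/mol in electronic energy between the minima at the two ends of the path at B3LYP-D3(BJ)/def2-SVP in the gas phase. Next stands a reaction energy of 31.1 kcal/mol in electronic energy between the minima at the two ends of the path at B3LYP/def2-SVP//B3LYP-D3(BJ)/def2-SVP in the gas phase. The series closes with a reaction energy of 27.9 kcal/mol in electronic energy between the minima at the two ends of the path at M06-2X/def2-TZVP//B3LYP-D3(BJ)/def2-SVP in the gas phase.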